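`COC[C:7](/[CH:3]=[CH:9]\[CH:4]=[CH2:5])=[C:1]=O`

A methoxymethyl group sits on C7, a reacting atom of the ketene unit in `COC[C:7](/[CH:3]=[CH:9]\[CH:4]=[CH2:5])=[C:1]=O>>COC[C:7]1=[CH:3][CH:9]=[CH:4][CH2:5][C:1]1=O`. The step drawn here, read from left to right, is a six-electron ring closure of a dienylketene to a cyclohexa-2,4-dienone. In the reactant, C7 is double-bonded to C1, the central ketene carbon, which bears the oxygen atom and no hydrogen. C7 also carries the dienyl chain, which runs through C3, C9 and C4 to C5. C7 and C4 stand cis across the C3-C9 double bond, and C3, C9 and C4 each bear one hydrogen. C5 is a methylene end, double-bonded to C4. The new bond C1-C5 forms between the ketene carbon and this methylene end. C1-C7 drops to a single bond, C3-C9 drops to a single bond, and C4-C5 drops to a single bond. C7-C3 rises to a double bond, and C9-C4 rises to a double bond. The product contains a new six-membered carbocycle, in which C1 is a ketone carbon bonded to C7 and C5, and C5 is a ring methylene. Counted from the reactant at its lowest located minimum: electronic energies, gas phase, geometries from B3LYP-D3(BJ)/def2-SVP throughout. Between B3LYP-D3(BJ)/def2-SVP and B3LYP-D3(BJ)/def2-TZVP this step's barrier moves by +1.1 kcal/mol: from 9.2 kcal/mol to 10.3 kcal/mol. Computed alike, 127 steps of its class show a median move of +1.3 kcal/mol; eight of ten are found in the span from +0.9 kcal/mol to +1.9 kcal/mol: this step lies inside that span. The B3LYP-D3(BJ)/def2-TZVP barrier of a next step computed alike is estimated from its B3LYP-D3(BJ)/def2-SVP barrier by adding the class's median, and 0.6 kcal/mol is the allowance: the sum lay that near in eight of ten or more of the steps counted. Left as they are, this step's two barriers are 1.1 kcal/mol apart; the sum comes to 10.5 kcal/mol with the median, 0.2 kcal/mol away: within the allowance. The 127 steps counted include this step.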